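`CC(=O)[N-:2][N+:9](C)=[CH2:1].N#C[CH:4]=[CH2:3]`

Which bonds have to be made and broken, among C1-C4, N2-C3, C1-N9 and C4-C3, in `CC(=O)[N-:2][N+:9](C)=[CH2:1].N#C[CH:4]=[CH2:3]>>CC(=O)[N:2]1[N:9](C)[CH2:1][C@@H:4](C#N)[CH2:3]1`? As drawn, from left to right, this step is a 1,3-dipolar cycloaddition of an azomethine imine to an alkene. Two bonds form: C1-C4 and N2-C3. No bond breaks outright. C1-N9, drawn double in the azomethine imine, drops to a single bond, and C4-C3, drawn double in the alkene, drops to a single bond as well. The azomethine imine, `[CH2:1]=[N+:9](C)[N-:2]C(C)=O`, is a neutral molecule drawn with two formal charges, minus on N2 and plus on N9. An acetyl group stands on N2 and a methyl group on N9, while C1 is a methylene end. The alkene, `[CH2:3]=[CH:4]C#N`, is acrylonitrile: C3 is its methylene end, and C4 bears the cyano group and one hydrogen. The ends pair up in one particular way, with C1 bonding to the cyano-bearing C4 and the acetylated N2 bonding to the unsubstituted C3. The product, `CC(=O)[N:2]1[CH2:3][C@H:4](C#N)[CH2:1][N:9]1C`, is a single molecule built on a five-membered ring with two neighbouring nitrogens. The formal charges of N2 and N9 are gone on the product side. C4 is a stereocentre in the product, and the drawing gives it one defined configuration. A reaction energy here is the product side's energy less the reactant side's, taken between the separate, relaxed molecules of the two sides; the class is one in which two molecules become one; the geometries, the harmonic frequencies and the energies all come from one level, B3LYP-D3(BJ)/def2-SVP in the gas phase; free energies are for ideal gases at 298.15 K, each species at 1 atm. The electronic reaction energy of this step, -45.8 kcal/mol, becomes -27.7 kcal/mol in free energy: the correction amounts to +18.1 kcal/mol. The entropy term alone comes to +14.4 kcal/mol: the product is one molecule where two moved and turned freely, and that motion is now vibration; zero-point energy and thermal enthalpy make up the other +3.7 kcal/mol of the correction. Whatever the class, over 22,021 computed steps in which two molecules become one, the largest with 28 non-hydrogen atoms, the corrections centre on a median of +18.1 kcal/mol, with four in five between +16.1 kcal/mol and +19.7 kcal/mol; so a step of no known class is estimated by its electronic reaction energy plus 18.1 kcal/mol, with 2.0 kcal/mol as the margin. That margin comes from the classes counted, most of them cycloadditions, and does not hold for every class: many steps that join two molecules add only about 15 kcal/mol. In this one class 238 steps are counted: median correction +18.7 kcal/mol, four fifths of them between +17.7 kcal/mol and +19.7 kcal/mol; this step's own correction lies inside that range. The reaction energy in free energy of a further step of this class is estimated by its electronic reaction energy plus 18.7 kcal/mol, the margin being 1.0 kcal/mol (how far that range reaches from its median); such a margin covers the correction alone and says nothing of how accurate either reaction energy is. For this step the coarser estimate, -27.7 kcal/mol, meets the computed value to the tenth. With the class's median instead, -45.8 kcal/mol plus 18.7 kcal/mol makes -27.1 kcal/mol, 0.6 kcal/mol away from the computed -27.7 kcal/mol, inside the class's margin of 1.0 kcal/mol; here the coarser rule comes nearer.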